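Which bonds have to be made and broken in `COc1ccc(/[CH:6]=[CH:1]/[CH2:4][O:5][C:2](C(F)(F)F)=[NH:3])cc1>>COc1ccc([C@H:6]([CH:1]=[CH2:4])[NH:3][C:2](C(F)(F)F)=[O:5])cc1`?

The step drawn here, read from left to right, is a [3,3]-sigmatropic rearrangement of an allylic imidate to an amide (the Overman type).

N3-C6 forms and O5-C4 breaks. In the imidate, N3 and C6 are unbonded and stand at the two ends of a chain of six atoms: N3, C2, O5, C4, C1, C6.

What sits along that chain in the reactant? C2 carries a trifluoromethyl group, a double bond to N3 and a single bond to O5. N3 bears one hydrogen. O5 is joined to the methylene carbon C4, and C4 to C1. C1 and C6 share a double bond, drawn trans. C6 bears one hydrogen and a para-methoxyphenyl group.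

Which other bonds of the chain change as drawn? C4-C1 rises to a double bond, and C1-C6 drops to a single bond. C2-O5 rises to a double bond, and N3-C2 drops to a single bond.

What is the product? It is an amide in which C2 is a carbonyl carbon bonded to N3, and N3 is bonded to C6. C1 and C4 form a vinyl group with C4 as its methylene end. C6 bears four different substituents: hydrogen, the aryl group, N3 and the vinyl group. It is a stereocentre, drawn with one configuration.

What shape does the calculation find at the saddle point? The reacting atoms form a ring of six atoms, a chair.

The barriers told here are electronic energies, all at B3LYP-D3(BJ)/def2-SVP; nothing was optimised in a solvent model: the gas-phase geometries are kept, and the energy in such a model is computed on them as they are; every barrier is taken from the reactant at its lowest located minimum.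

For this step a barrier of 29.3 kcal/mol in the gas phase stands beside one of 27.2 kcal/mol in a conductor-like polarizable continuum model of toluene, a shift of -2.1 kcal/mol with the change of medium.

Looking at all 395 counted steps of this class, a median shift of -1.0 kcal/mol is found, and a span of -1.7 kcal/mol to -0.2 kcal/mol for eight of ten; this step belongs to those counted and lies below that span.

For a further step that belongs to this class, the barrier in the conductor-like model of toluene is estimated as the one in the gas phase less 1.0 kcal/mol, the margin being 0.8 kcal/mol (so far does the span reach from its median); such a margin leaves the continuum model's own error aside; with 0.8 kcal/mol of margin on 1.0 kcal/mol, eight cases of ten share the sign of the shift, while its size runs from -1.7 kcal/mol to -0.2 kcal/mol.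

For the step at hand, 29.3 kcal/mol less 1.0 kcal/mol gives 28.3 kcal/mol, beside 27.2 kcal/mol computed in the conductor-like model of toluene, so that 1.1 kcal/mol lies between the two, outside the margin; had nothing been taken off, 2.1 kcal/mol would lie between the two.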